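Which bonds have to be made and broken in `C[C:2](=[S:8])[O:1][c:3]1ccccc1-c1ccc(Br)cc1>>C[C:2]([S:8][c:3]1ccccc1-c1ccc(Br)cc1)=[O:1]`?

One bond is new and one is gone: C3-S8 forms and C3-O1 breaks. As drawn, from left to right, this step is a 1,3 shift of an aryl group from oxygen to sulfur in O-aryl thiono compounds.

Let us take the left side slowly, atom by atom. The reactant has a central carbon, C2, which carries a methyl group, a double bond to S8 and a single bond to O1. O1 is the bridge between C2 and C3, and C3 is a carbon of a benzene ring. S8 is a terminal atom in this molecule, bonded to C2 alone, and the chain of reacting atoms reads S8, C2, O1, C3.

Now look at what stands next to C3. The neighbouring ring carbon carries a second benzene ring, and that second ring bears a bromine atom at the position opposite its link to the ring of C3.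

On the right side, the bridge atom is a different one. S8 now stands between C2 and C3, and O1 is the terminal atom, bonded to C2 alone; the chain reads O1, C2, S8, C3. The product is a thioester, with C2 and O1 making up its carbonyl group.

The drawing also asks for two changes of bond type at C2. O1-C2 rises to a double bond. C2-S8 drops to a single bond.

Reaction energies are differences between the reactant and the product, each at its lowest located minimum; electronic energies in the gas phase are used throughout; the two levels differ in how the energy is computed, not in the structures: the geometries are those of B3LYP-D3(BJ)/def2-SVP.

For this step the calculation gives a reaction energy of -10.1 kcal/mol at B3LYP-D3(BJ)/def2-SVP and of -12.4 kcal/mol at B3LYP-D3(BJ)/def2-TZVP; the shift is -2.3 kcal/mol.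

Among the 253 steps counted for this class, the shift has its median at -2.4 kcal/mol; -2.9 kcal/mol to -2.2 kcal/mol holds eight of ten; this step is among those counted and lies inside that span.

For a further step in this class, its reaction energy at B3LYP-D3(BJ)/def2-SVP less 2.4 kcal/mol stands for the one at B3LYP-D3(BJ)/def2-TZVP, with a margin of 0.5 kcal/mol (how far that span reaches from its median); the margin is on the shift between the two levels alone, not on how accurate either level is.

For this step the rule yields -10.1 kcal/mol less 2.4 kcal/mol, that is -12.5 kcal/mol, where B3LYP-D3(BJ)/def2-TZVP gives -12.4 kcal/mol; the two values lie 0.1 kcal/mol apart, inside the margin; without the median shift the two values lie 2.3 kcal/mol apart.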